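Look at the alkyne first: `CC(C)(C(F)(F)F)[C:2]#[CH:9]`. What sits on its two carbons? C9 carries one hydrogen. C2 carries a quaternary carbon, and that carbon bears two methyl groups and a trifluoromethyl group. So the two ends of the triple bond are plainly different. The partner is the ketene `O=[C:8]=[CH2:5]`. Its two reacting carbons differ as well: C8 is the central carbon, the one bonded to oxygen, and C5 is the methylene end with its two hydrogens.

You want a four-membered ring from these two molecules. How many ways can you join them? Two. All you have to choose is which ketene carbon goes to which alkyne carbon.

The substituted carbon to carbonyl carbon path is drawn like this: `O=[C:8]=[CH2:5].CC(C)(C(F)(F)F)[C:2]#[CH:9]>>CC(C)(C(F)(F)F)[C:2]1=[CH:9][CH2:5][C:8]1=O`. On it the C8-C2 bond forms and the C5-C9 bond forms, and the product is `CC(C)([C:2]1=[CH:9][CH2:5][C:8]1=O)C(F)(F)F`. There the carbonyl carbon C8 is bonded directly to the substituted carbon C2. The unsubstituted carbon to carbonyl carbon path is drawn like this: `O=[C:8]=[CH2:5].CC(C)(C(F)(F)F)[C:2]#[CH:9]>>CC(C)(C(F)(F)F)[C:2]1=[CH:9][C:8](=O)[CH2:5]1`. On it the C8-C9 bond forms and the C5-C2 bond forms, and the product is `CC(C)([C:2]1=[CH:9][C:8](=O)[CH2:5]1)C(F)(F)F`. There C8 is bonded to C9, and the methylene carbon C5 is bonded to C2. The rest of the bookkeeping is shared. On both paths C5-C8 drops to a single bond, and C2-C9 drops to a double bond.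

What should you expect from these drawings alone? The forecaster reasoned that C8 would be the electrophilic end of the ketene. It reasoned that C8 would bond to whichever alkyne carbon was the better nucleophile. The forecaster thought that attack on C9 would put positive character on C2, where the attached alkyl carbon could stabilise it. Attack on C2 should put that character on the terminal C9, with nothing there to support it. The forecaster judged that the trifluoromethyl group would weaken this support and would be unable to reverse the preference. The two methyl groups and the trifluoromethyl group should also stand in the way of C8 at C2. The forecaster expected that the unsubstituted carbon to carbonyl carbon path would have the lower barrier.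

Barriers are counted from the separated molecules; unless something else is named they are given in electronic energy, in the gas phase, at ωB97M-V/def2-TZVP//B3LYP-D3(BJ)/def2-SVP. On the two barriers, the blind forecast that the unsubstituted carbon to carbonyl carbon path would have the lower barrier does not hold: the barrier in electronic energy above the separated molecules at ωB97M-V/def2-TZVP//B3LYP-D3(BJ)/def2-SVP in the gas phase on the substituted carbon to carbonyl carbon path, 29.9 kcal/mol, and that on the unsubstituted carbon to carbonyl carbon path, 30.4 kcal/mol, are about the same.

Now go to the transition states and see what each one looks like. Start with the path that joins C8 to C2. Its optimised saddle point has 2.54 Å for C5-C9 and 1.69 Å for C8-C2 at the transition state of the substituted carbon to carbonyl carbon path. How far has each bond come? For that question, note that the bond orders are of Wiberg's kind, in the IAO basis, at B3LYP-D3(BJ)/def2-SVP. C8-C2 is further along than C5-C9 at the transition state of the substituted carbon to carbonyl carbon path.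

Now take the path that joins C8 to C9. Here the calculation has 2.58 Å for C5-C2 and 1.66 Å for C8-C9 at the transition state of the unsubstituted carbon to carbonyl carbon path. At the transition state of the unsubstituted carbon to carbonyl carbon path, C5-C2 is less advanced than C8-C9.

How do the two barriers stand against each other, then? The barrier in electronic energy above the separated molecules at ωB97M-V/def2-TZVP//B3LYP-D3(BJ)/def2-SVP in the gas phase of the unsubstituted carbon to carbonyl carbon path and that of the substituted carbon to carbonyl carbon path lie 0.5 kcal/mol apart, which counts as about the same. The substituted carbon to carbonyl carbon path and the unsubstituted carbon to carbonyl carbon path lie too close to name a winner.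

What else can you set side by side? Ask where each saddle point stands on its path: the transition state is central in both paths. Then ask about the forming bonds: the two paths are about the same in the mean share of their change in bond order that the two forming bonds have made and the synchronicity, all at the transition state. And the four-membered rings you drew at the start? The reaction energy in electronic energy between the separate, relaxed molecules of the two sides at ωB97M-V/def2-TZVP//B3LYP-D3(BJ)/def2-SVP in the gas phase on the substituted carbon to carbonyl carbon path, -40.5 kcal/mol, and that on the unsubstituted carbon to carbonyl carbon path, -40.1 kcal/mol, are about the same. One last comparison of the barriers: the barrier in electronic energy above the separated molecules at B3LYP-D3(BJ)/def2-SVP in the gas phase on the substituted carbon to carbonyl carbon path, 22.8 kcal/mol, and that on the unsubstituted carbon to carbonyl carbon path, 22.6 kcal/mol, are about the same.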